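`[F:2][C:4][F:1].CC[C:5]#[C:6]N(C)C(C)=O`

What does the step drawn here make of its two molecules, bond by bond? Carbon C4 in `[F:2][C:4][F:1]` bears the two fluorine atoms F1 and F2, and in `CC[C:5]#[C:6]N(C)C(C)=O` the triple bond joins C5, which bears an ethyl group, to C6, which bears the nitrogen of an amide group; that nitrogen also carries a methyl group, and its carbonyl carbon carries a further methyl group. The product side is `CC[C:5]1=[C:6](N(C)C(C)=O)[C@:4]1([F:2])[F:1]`. The step drawn here, read from left to right, is an addition of a singlet carbene to an alkyne (a cyclopropene forms). The carbene is a neutral molecule of three atoms, with two bonds at C4. The alkyne is an open chain. The product holds one three-membered ring, made up of C4, C5 and C6. Two bonds are new on the product side: C4-C5 and C4-C6, which join the carbene carbon to both ends of the alkyne. C4 has four bonds there and is the saturated member of the ring. No bond breaks as drawn. C5-C6 is a triple bond in the alkyne and a double bond in the product, where it is the remaining side of the ring. One set of geometries, optimised at B3LYP-D3(BJ)/def2-SVP, serves both levels; the comparison is of electronic energies in the gas phase; a reaction energy is the difference between the separate, relaxed molecules of the two sides. This step's reaction energy reads -64.5 kcal/mol at B3LYP-D3(BJ)/def2-SVP and -57.8 kcal/mol at ωB97M-V/def2-TZVP: a shift of +6.7 kcal/mol. Within the class, over 239 counted steps, the shift has its median at +6.1 kcal/mol; +5.0 kcal/mol to +7.3 kcal/mol holds eight of ten; among those counted, this step lies inside that span. With a further step of this class in hand, add 6.1 kcal/mol to its reaction energy at B3LYP-D3(BJ)/def2-SVP to estimate the one at ωB97M-V/def2-TZVP; 1.2 kcal/mol is the margin, as far as that span reaches from the median; that margin is on the change of level alone. Worked on this step, -64.5 kcal/mol plus 6.1 kcal/mol makes -58.4 kcal/mol; the calculation at ωB97M-V/def2-TZVP has -57.8 kcal/mol, 0.6 kcal/mol away, inside the margin.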